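Start at the reactant end of the path, where both molecules are whole and every bond is as drawn on the left. The first molecule is `C[Se:9]C`: one selenium atom, Se9, with two methyl groups on it and nothing else. The second is `C[C:1](=[O:3])[O:2][OH:5]`. Read it from the carbon end: a methyl group on C1, a double bond from C1 to O3, a single bond from C1 to O2, then a single bond from O2 to O5, and finally H5 on O5. The selenium atom carries no oxygen on this side of the arrow.

The whole step as drawn is `C[Se:9]C.C[C:1](=[O:3])[O:2][OH:5]>>C[Se:9](C)=[O:5].C[C:1]([OH:3])=[O:2]`. The step drawn here, read from left to right, is an oxidation of a selenide to the selenoxide by a peracid.

Compare the two sides atom by atom. Two bonds form, Se9-O5 and H5-O3. Two break, O5-H5 and O5-O2. So O5 ends up on selenium as the oxygen of `C[Se:9](C)=[O:5]`, and H5 ends up on O3 in `C[C:1](=[O:2])[OH:3]`. At C1 the drawing changes the roles of its two oxygens: O2-C1 rises to a double bond and C1-O3 drops to a single bond. The two methyl groups on Se9 take no part in the drawn change.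

The drawing leaves the timing and the height of the climb open. What follows is electronic energy at B3LYP-D3(BJ)/def2-SVP in the gas phase wherever nothing else is named, with each barrier counted from the complex of the two partners. For the bonds, by bond order is meant the Wiberg bond order in the IAO basis.

Where on the path does the transition state lie? The transition state lies at 38% of the stretch of the path in which the bonds change. How high is it? Here the calculation gives a barrier in electronic energy above the complex of the two partners at B3LYP-D3(BJ)/def2-SVP in the gas phase that comes to 10.5 kcal/mol. Beside it stands a barrier in electronic energy above the complex of the two partners at ωB97M-V/def2-TZVP//B3LYP-D3(BJ)/def2-SVP in the gas phase that comes to 18.3 kcal/mol. How far have the four bonds moved at that point? The four forming and breaking bonds have made 24% of their change in bond order at the transition state, on average: by that measure (under 40% early, over 60% late) it is early; where it lies on the way, in per cent of the stretch, is another measure. The path has a single stage.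

Now keep an eye on O5, the atom at the centre of the exchange, with its links to Se9, O2 and H5. At those links, at 52% of the stretch of the path in which the bonds change the electronic energy at B3LYP-D3(BJ)/def2-SVP in the gas phase is 9.7 kcal/mol above the complex of the two partners, with Se9-O5 at 2.14 Å (bond order 0.56), H5-O3 at 1.67 Å (0.15), O5-H5 at 1.01 Å (0.71), O5-O2 at 1.94 Å (0.39).

Do these bonds change together or one after the other? Along the path O5-O2 changes before O5-H5, and along the path H5-O3 lags behind Se9-O5. Along the path H5-O3 and O5-H5 change together.

Turn to H5, with its links to O5 and O3. Here at 99% of the stretch of the path in which the bonds change the electronic energy at B3LYP-D3(BJ)/def2-SVP in the gas phase is 10.8 kcal/mol below the complex of the two partners, with Se9-O5 at 1.80 Å (bond order 1.03), H5-O3 at 1.08 Å (0.61), O5-H5 at 1.46 Å (0.25), O5-O2 at 2.31 Å (0.04).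

At 99% of that stretch the path is not yet at its end: the energy there lies 29.2 kcal/mol above the minimum at the product end of the path. The calculation puts a reaction energy in electronic energy between the minima at the two ends of the path at B3LYP-D3(BJ)/def2-SVP in the gas phase that comes to -40.0 kcal/mol.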